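The question: in the step `[CH3:7][OH:5].Cc1ccc(/[CH:1]=[N:4]/C)cc1>>[CH2:7]=[O:5].Cc1ccc([CH2:1][NH:4]C)cc1`, which bonds change between which named atoms, and what does the calculation give for its barrier? The step drawn here, read from left to right, is an uncatalysed transfer of two hydrogens from an alcohol to an imine. C1, the imine carbon, carries one hydrogen and a benzene ring whose methyl group stands para to it. N4, its double-bonded partner, carries a methyl group and no hydrogen. The other molecule is methanol: C7 carries three hydrogens, among them H7, and O5 carries H5. H7-C7 breaks and H7-C1 forms: H7 passes from C7 to C1. O5-H5 breaks and H5-N4 forms: H5 passes from O5 to N4. C7-O5 rises to a double bond, and formaldehyde is the product on this side. C1-N4 drops to a single bond, and the imine becomes an amine in which C1 carries two hydrogens and N4 carries one. The barriers told here are electronic energies, all at B3LYP-D3(BJ)/def2-SVP; every structure stays as optimised in the gas phase; a solvent model changes the energy alone; the zero of every barrier is the separated molecules. From the gas phase to a conductor-like polarizable continuum model of acetonitrile this step's barrier goes from 21.0 kcal/mol to 21.8 kcal/mol: the change of medium shifts the barrier by +0.8 kcal/mol. Looking at all 167 counted steps of this class, the shifts centre on a median of +1.3 kcal/mol, with eight of ten inside +0.6 kcal/mol to +1.9 kcal/mol; this step is one of the counted; it lies within that span. Should a further step of the class come up, to get the barrier in the conductor-like model of acetonitrile, add 1.3 kcal/mol to the one in the gas phase, plus or minus 0.7 kcal/mol (so far does the span reach from its median); that margin is on the change of medium alone; more than half of the median shift is margin here (0.7 kcal/mol of 1.3 kcal/mol): the direction carries to a further step, the size much less so. On the present step 21.0 kcal/mol plus 1.3 kcal/mol comes out at 22.3 kcal/mol, beside 21.8 kcal/mol computed in the conductor-like model of acetonitrile; the two lie 0.5 kcal/mol apart, inside the margin; with nothing added the gap would be 0.8 kcal/mol. With the geometries unchanged, a better level, ωB97M-V/def2-TZVP, gives this step a gas-phase barrier of 31.2 kcal/mol.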